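Which bonds change, and between which named atoms, in the reaction `[CH3:1][OH:6].Clc1ccc([N:9]=[CH2:4])cc1>>[CH2:1]=[O:6].Clc1ccc([NH:9][CH3:4])cc1`? The alcohol `[CH3:1][OH:6]` is methanol: a hydroxyl group, O6 with its hydrogen H6, sits on C1, and C1 bears three hydrogens, H1 among them. The imine `[CH2:4]=[N:9]c1ccc(Cl)cc1` has a methylene end, C4, with two hydrogens and a double bond to N9. N9 bears a benzene ring, and a chlorine stands on that ring para to N9. Apart from O6, C1 carries hydrogens alone, and apart from N9, so does C4.

The step drawn here, read from left to right, is an uncatalysed transfer of two hydrogens from an alcohol to an imine.

Both hydrogens come from the same molecule and both end on the same molecule: the alcohol gives them up and the imine takes them. They start on different atoms and end on different atoms. H1 is a hydrogen on carbon: the H1-C1 bond breaks and the H1-C4 bond forms, so this hydrogen passes from carbon to carbon. H6 is the hydrogen on oxygen: the O6-H6 bond breaks and the H6-N9 bond forms, so this one passes from oxygen to nitrogen. No bond between heavy atoms breaks in this step: C1-O6 rises to a double bond, and C4-N9 drops to a single bond. The chlorine and the benzene ring take part in none of these changes, and neither do the two hydrogens that stay on C1 or the two that stay on C4.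

One product is formaldehyde, `[CH2:1]=[O:6]`, with two hydrogens on C1 and none on O6. The other is the secondary amine `[CH3:4][NH:9]c1ccc(Cl)cc1`: C4 is now a methyl group, and N9 bears the former H6, that methyl group and the chlorinated ring.

B3LYP-D3(BJ)/def2-SVP for energies, geometries and harmonic frequencies alike, ideal gases at 298.15 K and 1 atm each; in this class two molecules meet at the saddle point, and barriers count from the separated molecules. The Gibbs free energy of activation is the electronic barrier plus the changes in zero-point energy and thermal enthalpy, plus the entropy term, which is minus the temperature times the change in entropy. The barrier goes from 17.2 kcal/mol in electronic energy to 27.6 kcal/mol in free energy: by +10.4 kcal/mol. By itself the entropy term is +13.1 kcal/mol: two molecules that moved freely are one unit at the saddle point, and that motion is now vibration. 76 reactions counted for the class: a median correction of +10.6 kcal/mol, four in five between +10.0 kcal/mol and +12.3 kcal/mol; here it lies inside that range. Among these reactions a correction of +10.6 kcal/mol brought the electronic barrier to the one in free energy, within a margin of 1.7 kcal/mol, in at least four cases in five. For this reaction the sum is 27.8 kcal/mol, the computed barrier 27.6 kcal/mol: a gap of 0.2 kcal/mol, inside the margin. B3LYP-D3(BJ)/def2-SVP puts this step's electronic barrier too low: on the same geometries ωB97M-V/def2-TZVP gives 28.9 kcal/mol.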